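What can be read off the drawing before any number is asked for? The reactant is `CC(C)ON(C)C(N)=O`, with labels `C[N:9]([O:6][CH:7](C)C)[C:2](N)=O`. N9 carries three things: a methyl group, the oxygen O6, and the carbonyl carbon C2, which in turn bears an amino group. O6 is bonded to C7, and C7 carries two methyl groups and one hydrogen. The product is `C[CH:7](C)[N+:9](C)([O-:6])[C:2](N)=O`. There N9 has four substituents and a formal positive charge, and O6 is bonded to N9 alone and has a formal negative charge. Two bonds are redrawn. C7-O6 breaks. C7-N9 forms. O6 and N9 stay bonded throughout, so the reacting atoms C7, O6 and N9 make a ring of three atoms at the transition state.

What would one expect from this alone? A forecaster who saw only the structures reasoned that the neutral reactant has its nitrogen lone pair shared with the carbonyl group, while the product was thought to give that up and separate charge. It reasoned that the transition state should therefore come late. The forecaster argued that a carbon with two methyl groups could bear positive character, so the cleavage from oxygen should run ahead of the bonding to nitrogen. In the forecaster's view the nitrogen would be a poor partner for the incoming carbon, and that should push the barrier up to the value it named. It expected one continuous stage with no intermediate, since the shift would cross a single three-centre saddle.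

Before these points can be checked, two conventions have to be known. On the energies: unless something else is named, an energy here is an electronic energy at B3LYP-D3(BJ)/def2-SVP in the gas phase, and a barrier is counted from the minimum at the reactant end of the path. On the bonds: bond orders are Wiberg bond orders in the IAO basis.

Where do C7, O6 and N9 stand on the way up from the reactant end? The calculation gives a point there: at 26% of the stretch of the path in which the bonds change the electronic energy at B3LYP-D3(BJ)/def2-SVP in the gas phase is 49.0 kcal/mol above the minimum at the reactant end of the path, with C7-N9 at 2.16 Å (bond order 0.01), C7-O6 at 1.81 Å (0.74).

The next thing to look at is the top of the profile, and what the two bonds to C7 have become there. According to the calculation, at 74% of that stretch the energy is 78.3 kcal/mol, with C7-N9 at 1.96 Å (bond order 0.41), C7-O6 at 2.05 Å (0.25). That this is the place of the saddle is said separately: the transition state comes at 74% of the stretch of the path in which the bonds change.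

How is that position to be judged? On the position: the blind forecast that the transition state would be late holds: judged by how far the bond changes have come, the transition state is late.

Which of the two bonds to C7 has come further at that point? By the bond orders, C7-O6 is further along than C7-N9 at the transition state. Does that fix a sequence for the whole path? On the sequence: the blind forecast that C7-O6 would change before C7-N9 along the path has the numbers leaning in its favour: they put C7-O6 ahead, though not by enough on every measure for a firm call.

Is there any resting place between the two ends? On the shape of the path: the forecast that the path would run in one stage holds: along the path the bonds change in one stage.

How high is the climb? The path's own top corresponds to a barrier of 78.3 kcal/mol in electronic energy above the minimum at the reactant end of the path at B3LYP-D3(BJ)/def2-SVP in the gas phase. Does this number depend on one method? A second level on the same geometries gives a barrier of 77.6 kcal/mol in electronic energy above the minimum at the reactant end of the path at ωB97M-V/def2-TZVP//B3LYP-D3(BJ)/def2-SVP in the gas phase. On the height: the blind forecast of 48.0 kcal/mol for the barrier in electronic energy above the minimum at the reactant end of the path at B3LYP-D3(BJ)/def2-SVP in the gas phase came out 30.3 kcal/mol too low.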